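The bonds to make and break are the ones you read off `[H]/N=[C:3]1\NC(=O)[CH:6]=[C:1]1O>>[H]/N=[C:3]1\NC(=O)[CH:6]1/[C-:1]=[O+]/[H]`: C3-C6 forms and C1-C3 breaks. A carbon-carbon bond forms, a carbon-carbon bond breaks, a carbon-oxygen single bond becomes a double bond and a carbon-carbon double bond becomes a single bond: this pattern the step shares with the other members of its class, steps that start from one molecule, all from a public data set, all recomputed alike. For the class it counts which bonds change and which of them share an atom, nothing else in the molecule; no member has more than 10 non-hydrogen atoms.

Start with the reactant. What is it? A ring of five atoms, four carbons and one nitrogen. Walk round it from C3: a nitrogen bearing hydrogen, a carbonyl carbon, C6, then C1, which is bonded back to C3. Outside the ring, C3 carries an imine group whose nitrogen bears hydrogen. C6 bears one hydrogen, and C1 bears a hydroxyl group. Where is the double bond of the ring? Between C1 and C6. In this step C1-C6 drops to a single bond. What do the reacting atoms do at the saddle point? C1, C3 and C6 form a ring of three atoms there. And what is new in the product? A ring of four atoms, three carbons and one nitrogen. C6 now bears C1 as well as its hydrogen, and C1 stands outside that ring. C1 bears a formal negative charge, and the oxygen on it bears a formal positive charge and its hydrogen.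

The geometries come from B3LYP-D3(BJ)/def2-SVP; the barriers, electronic energies in the gas phase, count from the minimum at the reactant end of the path. This step's barrier reads 93.0 kcal/mol at B3LYP-D3(BJ)/def2-SVP and 88.4 kcal/mol at ωB97M-V/def2-TZVP, a move by -4.6 kcal/mol. Among the 73 steps of its class computed alike the median move is -2.7 kcal/mol; between -4.4 kcal/mol and -0.3 kcal/mol lie eight of ten: this step lies under the lower end of that span. For a next step of this class computed alike, add the class's median to its barrier at B3LYP-D3(BJ)/def2-SVP and allow 2.4 kcal/mol either way for the barrier at ωB97M-V/def2-TZVP: in the class itself that held for eight of ten or more of the steps. Left as it stands, this step's 93.0 kcal/mol at B3LYP-D3(BJ)/def2-SVP lies 4.6 kcal/mol from its barrier at ωB97M-V/def2-TZVP; adding the median gives 90.3 kcal/mol and leaves 1.9 kcal/mol: within the allowance; that allowance is the span's longer side from the median: a step can lie beyond the end nearer the median and within the allowance. This step belongs to the 73 steps counted.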